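Bonds first, for `C[C@@:9]12C[C@H](C=O)[C@@H:7]([N:1]=[N:2]1)[N:3]=[N:4]2>>C[C:9]1=[N:2][N:1]=[CH:7][C@@H](C=O)C1.[N:3]#[N:4]`: C9-N4 and N3-C7 have to break. Nothing has to be made: every atom pair bonded in the products is already bonded in the reactant. As drawn, from left to right, this step is a retro-Diels-Alder loss of dinitrogen from the bicyclic adduct of an azine and an alkene.

Reactant, for my own later reference: a bicycle with bridgehead carbons C9 and C7, joined by three bridges of two atoms each. One bridge is N1 and N2, with a nitrogen-nitrogen double bond; the second is N3 and N4, also double-bonded; the third is a two-carbon bridge. Any two bridges make a six-membered ring. C7 is bonded to N1 and N3 and carries a hydrogen; C9 is bonded to N2 and N4 and carries a methyl group. The carbon bridge ends in a methylene on C9 and, on C7, in a ring carbon that bears a formyl group.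

Products: N3 and N4 leave as dinitrogen, and N4-N3 becomes its triple bond. The other two bridges remain as one six-membered ring. In it, C9-N2 rises to a double bond, C7-N1 rises to a double bond, and N1-N2 drops to a single bond. C9 now bears the methyl group and C7 its hydrogen, each as a carbon of a carbon-nitrogen double bond.

Geometries from B3LYP-D3(BJ)/def2-SVP; on them electronic energies in the gas phase, barriers from the reactant at its lowest located minimum. 9.4 kcal/mol at B3LYP-D3(BJ)/def2-SVP, 12.5 kcal/mol at ωB97M-V/def2-TZVP: this step's barrier moves by +3.1 kcal/mol between the two. For that change the class's median is +3.3 kcal/mol over 376 steps computed alike; eight of ten lie between +2.8 kcal/mol and +3.8 kcal/mol; this step lies inside that span. The barrier at ωB97M-V/def2-TZVP of a next step computed alike is estimated by its barrier at B3LYP-D3(BJ)/def2-SVP with the class's median added, give or take 0.5 kcal/mol: of the steps counted, eight of ten or more bear that out. Left as it stands, this step's 9.4 kcal/mol at B3LYP-D3(BJ)/def2-SVP lies 3.1 kcal/mol from its barrier at ωB97M-V/def2-TZVP; the class's median added gives a sum of 12.7 kcal/mol, 0.2 kcal/mol away: within the allowance. This step is one of the 376 steps counted.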